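Question: for the addition of `C[Si](C)(C)[C:9]#[N+:7][O-:4]` to `COC(=O)[C:6]#[C:2]C(F)(F)F`, describe which bonds change, where on the path the transition state lies, and how high the barrier is.

The bonds change in a ring of five reacting atoms: O4, N7 and C9 from the first molecule, C2 and C6 from the second. In `C[Si](C)(C)[C:9]#[N+:7][O-:4]` these three atoms stand in a row. C9 carries the trimethylsilyl group and is drawn with a triple bond to N7; N7 bears the formal positive charge and O4 the formal negative one. In `COC(=O)[C:6]#[C:2]C(F)(F)F` the atoms C6 and C2 are joined by a triple bond. C6 carries the methyl ester group and C2 the trifluoromethyl group.

The product `COC(=O)[c:6]1[o:4][n:7][c:9]([Si](C)(C)C)[c:2]1C(F)(F)F` shows what has to happen. C9-C2 forms, and O4-C6 forms, and with these two new bonds a ring closes. The silyl group then stands next to the trifluoromethyl group, and the ester group stands on the carbon next to the ring oxygen. Inside the two partners the multiple bonds give way: C9-N7 and C2-C6 are each drawn as triple bonds in the reactants and as ring bonds in the product.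

Three things are open. Does the path pass through an intermediate? Where on it does the energy reach its top, and how long are the two new bonds there? How high is that top?

On the course of the path as a whole, the path runs in one stage.

To follow it, two conventions are needed. For the energies, barriers are counted from the complex of the two partners; unless something else is named they are given in electronic energy, in the gas phase, at B3LYP-D3(BJ)/def2-SVP. For the bonds, the bond orders are of Wiberg's kind, in the IAO basis and the charges are IAO charges.

The place to look at now is the top of the profile, and there the two gaps that must close, from C9 to C2 and from O4 to C6. In the calculation, at 33% of the stretch of the path in which the bonds change the electronic energy at B3LYP-D3(BJ)/def2-SVP in the gas phase is 17.2 kcal/mol above the complex of the two partners, with C9-C2 at 2.17 Å (bond order 0.32), O4-C6 at 2.24 Å (0.22). As for how this place is to be classed, judged by how far the bond changes have come, the transition state is early.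

Beyond the top, the same two contacts are again what to watch, now on the product side of the path, along with the energy relative to the starting complex. The computed path shows that at 75% of the stretch of the path in which the bonds change the electronic energy at B3LYP-D3(BJ)/def2-SVP in the gas phase is 12.7 kcal/mol below the complex of the two partners, with C9-C2 at 1.64 Å (bond order 0.97), O4-C6 at 1.78 Å (0.77).

This leaves the height of the climb. The profile itself has a barrier in electronic energy above the complex of the two partners at B3LYP-D3(BJ)/def2-SVP in the gas phase that comes to 17.2 kcal/mol. On the same geometries, the second method yields a barrier in electronic energy above the complex of the two partners at ωB97M-V/def2-TZVP//B3LYP-D3(BJ)/def2-SVP in the gas phase that comes to 19.4 kcal/mol.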